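Take the reactant end of the path and trust only what is drawn: `COc1ccc([C@@H:6]2[CH:9]=[C:1](C(F)(F)F)[O:7]2)cc1>>COc1ccc(/[CH:6]=[CH:9]/[C:1](C(F)(F)F)=[O:7])cc1`. Read the left side atom by atom. It holds a four-membered ring with one oxygen in it. The atoms of that ring are O7, C6, C9 and C1. C6 carries a hydrogen and the methoxyphenyl group, and a single bond joins it to O7. C9 carries a hydrogen, and a double bond joins it to C1. C1 carries the trifluoromethyl group, and a single bond joins it to O7. O7 therefore stands between C1 and C6.

Now the right side. The ring has gone, and an open chain runs from the methoxyphenyl group through C6 and C9 to C1, with O7 bonded to C1 alone. The drawn double bond between C6 and C9 is trans. The methoxyphenyl group stays on C6 and the trifluoromethyl group stays on C1, and each of C6 and C9 keeps its hydrogen.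

As drawn, from left to right, this step is a four-electron ring opening of a 2H-oxete.

One bond must break as drawn, and that is O7-C6. Bond orders are Wiberg bond orders in the IAO basis. The drawings also show this: O7-C1 rises to a double bond, C9-C6 rises to a double bond, and C1-C9 drops to a single bond. A drawing carries no energy, so the path has to be asked. What follows is electronic energy at B3LYP-D3(BJ)/def2-SVP in the gas phase wherever nothing else is named, with each barrier counted from the minimum at the reactant end of the path. The path has a single stage.

Take O7-C6, the bond drawn as breaking. How long is it, and what order does it keep, as the energy nears its top? At 50% of the stretch of the path in which the bonds change the electronic energy at B3LYP-D3(BJ)/def2-SVP in the gas phase is 12.5 kcal/mol above the minimum at the reactant end of the path, with O7-C6 at 1.97 Å (bond order 0.49).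

Where does the transition state lie? The transition state comes at 52% of the stretch of the path in which the bonds change. How far has the bond change come there? Judged by how far the bond change has come at the transition state, 50% (under 40% early, over 60% late), the transition state is central; the per cent of the stretch says where it lies on the way, which is another measure. And how high is that saddle point? The calculation gives a 12.4 kcal/mol barrier in electronic energy above the minimum at the reactant end of the path at B3LYP-D3(BJ)/def2-SVP in the gas phase. Beside it stands a 16.8 kcal/mol barrier in electronic energy above the minimum at the reactant end of the path at ωB97M-V/def2-TZVP//B3LYP-D3(BJ)/def2-SVP in the gas phase.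

A sceptic returns to the broken ring bond once more. At which place in the stretch is O7-C6 half changed? O7-C6 is half changed at 53% of the stretch of the path in which the bonds change.

And what remains of O7-C6 past the transition state? At 95% of the stretch of the path in which the bonds change the electronic energy at B3LYP-D3(BJ)/def2-SVP in the gas phase is 2.6 kcal/mol above the minimum at the reactant end of the path, with O7-C6 at 2.29 Å (bond order 0.13).

The point at 95% of that stretch is not the path's end: its energy stands 37.2 kcal/mol above the minimum at the product end of the path. The step has a reaction energy in electronic energy between the minima at the two ends of the path at B3LYP-D3(BJ)/def2-SVP in the gas phase that comes to -34.6 kcal/mol.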